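Faced with `[c:9]1([cH:6][c:2](ccc1NC(=O)/C=C/c1ccc(OC)c(OCC(Nc2cc(C(F)(F)F)cc(C(F)(F)F)c2)=O)c1)C)N.[CH3:1]>>O(CC(Nc1cc(cc(c1)C(F)(F)F)C(F)(F)F)=O)c1c(ccc(/C=C/C(NC2C=C[C:2](C)[C@@H:6]([C:9]=2N)[CH3:1])=O)c1)OC`, the forecaster reasoned that the product would be a cyclohexadienyl radical with spin shared over C2, C9 and the ring carbon para to C6. The step is an addition of a small carbon radical to a carbon of a six-membered aromatic ring.

The drawn structures fix the atoms involved. C1 is the carbon of the methyl radical. C6 is a ring carbon bearing hydrogen in the substrate, with C2 on one side bearing a methyl group and C9 on the other bearing an amino group. In the product C6 bears the new methyl group as well as its hydrogen, C6-C1 is a new bond, and C2-C6 and C6-C9 are drawn as single bonds.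

The forecaster judged this placement favourable for the product radical because spin would land on both substituted neighbours. It reasoned that the amino group on C9 would stabilize adjacent spin through its lone pair. It expected slight help from the methyl group on C2 and a further small benefit from the acylamino group. The forecaster thought the ring would be a modestly better partner for the methyl radical than plain benzene, and it assumed that polar effects would be weak. The forecaster expected the two flanking groups to cost a little. The forecaster concluded that the electronic barrier should lie slightly below that of benzene. It argued that joining two separate species would add a cost in translational and rotational entropy to the free energy. The forecaster reasoned that the new sigma bond would largely repay the lost ring delocalisation. It concluded that the transition state should be early, with the forming C6-C1 bond long and C6 beginning to pyramidalize.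

Turning to the energies, the measure is gas-phase free energy (low modes treated after Grimme, 1 atm and 298 K), from the separated molecules. The geometries and energies were obtained with OrbMol v2 (a neural network potential). For the step as a whole the calculation shows a -4.3 kcal/mol reaction energy, between the isolated, relaxed molecules of both sides. The addition itself carries an 18.9 kcal/mol barrier. The blind forecast of 16.0 kcal/mol for the barrier was 2.9 kcal/mol too low. The barrier belongs to a single initial conformer.

The geometries come next. The substrate has C2-C6 of length 1.39 Å at the reactant end of the path and C6-C9 measuring 1.40 Å at the reactant end. The product structure has C2-C6 of length 1.50 Å at the path's end and C6-C9 measuring 1.50 Å at the path's end, beside C6-C1 at 1.55 Å at the product end. The computed saddle point shows C2-C6 at 1.41 Å in the transition state and C6-C9 measuring 1.42 Å at the saddle. The forming bond there appears as C6-C1 measuring 2.19 Å at the saddle point. The forecast of 2.30 Å for C6-C1 was 0.11 Å too long. The potential approximates ωB97M-V/def2-TZVPD. The energy of the separated reactants was raised by four tenths of a kcal/mol, a correction fitted to DFT on like steps.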